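Notes to self on the addition of `COC(=O)[C:2](C#N)=[N+:5]=[N-:7]` to `C[C:4]#[C:3]C(F)(F)F`. Start with what sits where. C2, the carbon end of the three-atom unit C2, N5, N7, carries an ester group and a cyano group. In the alkyne, C3 bears the trifluoromethyl group and C4 bears a methyl group. From the drawn structures, C2-C4 forms and N7-C3 forms, which closes the ring of `COC(=O)[C@@:2]1(C#N)[N:5]=[N:7][C:3](C(F)(F)F)=[C:4]1C`. In that product C2 is a quaternary stereocentre, still holding the ester and the cyano group. At the transition state the reacting atoms form a ring of five atoms, with the ester carbonyl group s-trans to the reacting C2-N5 double bond.

Before any number, the estimate from structures alone. The forecaster reasoned that the ester and cyano groups leave the three-atom unit short of electrons and weaken its terminal nitrogen as a nucleophile. It reasoned that the trifluoromethyl group does the same to the alkyne, so that the frontier-orbital match of the two partners should be weak. The forecaster expected some lost conjugation of the carbonyl with C2 on the way up, and an awkward approach of the methyl toward the substituted end. The barrier was therefore expected to lie above that of a plain pairing of this type.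

For the reaction energy, the forecaster argued that two new sigma bonds replace weaker pi bonding and should release a lot of energy. It thought that the lost conjugation of the ester and cyano groups with C2 would trim this somewhat.

Convention for everything below: energies are given in electronic energy at ωB97M-V/def2-TZVP//B3LYP-D3(BJ)/def2-SVP in the gas phase, unless something else is named, and a barrier is counted from the complex of the two partners. The saddle point then comes with a 27.7 kcal/mol barrier in electronic energy above the complex of the two partners at ωB97M-V/def2-TZVP//B3LYP-D3(BJ)/def2-SVP in the gas phase. On the height of the climb, the blind forecast of 22.0 kcal/mol for the barrier in electronic energy above the complex of the two partners at ωB97M-V/def2-TZVP//B3LYP-D3(BJ)/def2-SVP in the gas phase came out 5.7 kcal/mol too low. The other end of the path gives a reaction energy of -34.5 kcal/mol in electronic energy between the minima at the two ends of the path at ωB97M-V/def2-TZVP//B3LYP-D3(BJ)/def2-SVP in the gas phase. The blind forecast of -40.0 kcal/mol for the reaction energy in electronic energy between the minima at the two ends of the path at ωB97M-V/def2-TZVP//B3LYP-D3(BJ)/def2-SVP in the gas phase came out 5.5 kcal/mol too low.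

Now the same geometries at other levels. Side by side, the barrier in electronic energy above the complex of the two partners in the gas phase, always with the saddle point and the minima on both sides as optimised at B3LYP-D3(BJ)/def2-SVP, comes to 26.0 kcal/mol at B3LYP-D3(BJ)/def2-SVP, 24.5 kcal/mol at PBE0-D3(BJ)/def2-SVP, 24.2 kcal/mol at PBE0-D3(BJ)/def2-TZVP, 29.3 kcal/mol at ωB97X-D/def2-TZVP and 27.7 kcal/mol at ωB97M-V/def2-TZVP. Taken against the geometry's own level, going from B3LYP-D3(BJ)/def2-SVP to PBE0-D3(BJ)/def2-SVP//B3LYP-D3(BJ)/def2-SVP, in electronic energy in the gas phase, lowers the barrier, counted from the complex of the two partners, by 1.5 kcal/mol. With the other basis set, going from B3LYP-D3(BJ)/def2-SVP to PBE0-D3(BJ)/def2-TZVP//B3LYP-D3(BJ)/def2-SVP, in electronic energy in the gas phase, lowers the barrier, counted from the complex of the two partners, by 1.8 kcal/mol. In the other direction, going from B3LYP-D3(BJ)/def2-SVP to ωB97X-D/def2-TZVP//B3LYP-D3(BJ)/def2-SVP, in electronic energy in the gas phase, raises the barrier, counted from the complex of the two partners, by 3.3 kcal/mol.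

Finally the media. For acetonitrile, going from the gas phase to a conductor-like polarizable continuum model of acetonitrile at B3LYP-D3(BJ)/def2-SVP, in electronic energy, moves the barrier, counted from the complex of the two partners, by 0.3 kcal/mol, which counts as about the same, and going from the gas phase to the SMD (solvation model based on density) continuum model of acetonitrile at B3LYP-D3(BJ)/def2-SVP, in electronic energy, moves the barrier, counted from the complex of the two partners, by 0.4 kcal/mol, which counts as about the same. For toluene, going from the gas phase to a conductor-like polarizable continuum model of toluene at B3LYP-D3(BJ)/def2-SVP, in electronic energy, moves the barrier, counted from the complex of the two partners, by 0.2 kcal/mol, which counts as about the same, and going from the gas phase to the SMD (solvation model based on density) continuum model of toluene at B3LYP-D3(BJ)/def2-SVP, in electronic energy, moves the barrier, counted from the complex of the two partners, by 0.0 kcal/mol, which counts as about the same.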